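Consider `C[C:9](=O)[NH:6]/[C:11](O)=[CH:14]\C>>[H]/[N:6]=[C:11](\O)[CH:14](C)[C:9](C)=O`, the first reaction, beside `CC(N[CH:2]([OH:10])[CH3:3])[C:5](C)=[O:4]>>CC(N[CH:2]=[O:10])[C:5](C)([OH:4])[CH3:3]`, the second reaction. Between the shift of an acetyl group from nitrogen to carbon and the shift of a methyl group from one carbon to another, with a hydrogen passing from oxygen to oxygen, which barrier is the higher in electronic energy, and how much lies between the two in free energy?

Start with the reactant of the first reaction and read along its chain. A methyl group sits on C9, which also carries a doubly bonded oxygen, and this carbon with its two substituents is the acetyl group. C9 is bonded to N6. N6 bears one hydrogen and is bonded on its other side to C11. C11 carries a hydroxyl group and is joined by a double bond to C14, and C14 bears a hydrogen and a methyl group. N6 therefore stands between two carbons, the acetyl carbon C9 and the hydroxyl-bearing carbon C11.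

What changes is the attachment of the acetyl group. N6-C9 breaks and C9-C14 forms, and the acetyl group ends up on C14. N6-C11 rises to a double bond and C11-C14 drops to a single bond. The product has a carbon-nitrogen double bond at C11, with the hydroxyl group still on that carbon and N6 carrying its one hydrogen. C14 is now a saturated carbon holding four groups: C11, the acetyl group, the methyl group and its hydrogen. The hydrogens on N6, on C14 and in the hydroxyl group of C11 stay where they are. At the saddle point the reacting atoms form a ring of four atoms: N6, C9, C14 and C11.

The reactant of the second reaction is also an open chain. At one end stands a ketone: C5 carries a methyl group and a double bond to O4. C5 is bonded to a carbon that bears a methyl group and a hydrogen, and that carbon is bonded to a nitrogen with one hydrogen. The nitrogen is bonded in turn to C2, which bears a hydrogen, the hydroxyl group made up of O10 and H10, and the methyl carbon C3.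

Here C2-C3 breaks and C3-C5 forms, which carries the methyl group from C2 to C5. O10-H10 breaks and O4-H10 forms, which carries the hydrogen from O10 to O4. C2-O10 rises to a double bond and C5-O4 drops to a single bond. The product has a formyl group on the nitrogen, made up of C2, its hydrogen and O10, and a tertiary alcohol at C5, which now holds two methyl groups, the hydroxyl group of O4 and the carbon next to the nitrogen. The nitrogen keeps all its bonds throughout. At the saddle point the reacting atoms form a ring of six atoms: C2, C3, C5, O4, H10 and O10.

Read side by side, the drawings have features in common. Both reactants are open chains, both hold one nitrogen and two oxygens, and both reactions move a carbon group onto a new carbon. They part in what moves and in what stands in the ring. The moving group is an acetyl group in the first reaction and a methyl group in the second. Nitrogen is among the reacting atoms of the first reaction, while the nitrogen of the second reaction stands outside its ring of reacting atoms. The first reactant holds a carbon-carbon double bond, and its acetyl carbon keeps its doubly bonded oxygen from start to end. In the second reaction the ketone at one end gives way to a formyl group at the other.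

On the pairing of these two cases, in the second reaction a hydrogen is among the atoms whose bonds form or break, in the first reaction none is; both start from one molecule and end as one; the two are paired because their electronic barriers lie within 5.0 kcal/mol, their heavy atoms within three, they share no molecule and are not of one class. The level is ωB97M-V/def2-TZVP on geometries from B3LYP-D3(BJ)/def2-SVP in the gas phase throughout; each barrier is counted from the minimum at the reactant end of the path. Temperature 298.15 K; zero-point and thermal terms from a frequency calculation at B3LYP-D3(BJ)/def2-SVP. From electronic energy to free energy, the first reaction's barrier in kcal/mol reads 62.7 (electronic energy), 60.7 (zero-point energy added), 60.4 (enthalpy), 62.3 (free energy, harmonic, 1 atm), 61.5 (free energy, low modes after Grimme, 1 M). For the second reaction, in kcal/mol: 65.1 in electronic energy, 61.4 with zero-point energy, 60.9 as an enthalpy, 62.3 as a free energy (harmonic, 1 atm), 62.1 as a free energy (low modes after Grimme, 1 M). A move of the standard state from 1 atm to 1 M changes neither free-energy barrier: one species goes in and one saddle point comes out in each reaction. Apart from the standard state, the last step moves the first reaction's barrier by -0.8 and the second's by -0.2 kcal/mol: the low modes' treatment after Grimme.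

The second reaction's barrier is the higher by 2.4 kcal/mol in electronic energy; in free energy (low modes after Grimme, 1 M) no more than 1.0 kcal/mol lies between the two. Zero-point energy changes the first reaction's barrier less the second's by +1.7, the step to enthalpy by +0.2, the step to free energy by +0.5 and the last step by -0.6 kcal/mol: +1.8 kcal/mol in all, from -2.4 kcal/mol in electronic energy to -0.6 kcal/mol in free energy (low modes after Grimme, 1 M); a plus raises the first reaction's barrier against the second's. Of the four steps zero-point energy moves the gap most; in 74 of every 100 pairs of this kind (a hydrogen at the changing bonds in one reaction alone; both from one molecule to one) chosen as this one is, computed alike, in which one step leads at all, the same step leads; the parts of zero-point energy and of the last step have opposite signs. With zero-point energy the second reaction's barrier changes by -3.7 and the first reaction's by -2.0 kcal/mol: the lower step is the second reaction's.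

In the reactant of the second reaction, O10-H10 sits in the hydroxyl group on C2, the carbon that also carries the methyl carbon C3. The drawings show nine bonds to hydrogen at the start of the first reaction and thirteen at the start of the second. Above 2,500 cm-1 the first reaction has nine modes in the reactant and nine at the saddle point, the second thirteen and twelve; in both the first count equals the number of bonds to hydrogen atoms; O10-H10, the one bond to hydrogen that breaks in the second reaction, stands beside one such mode that is missing at its saddle point; the first reaction has no bond to hydrogen that breaks and keeps every such mode. The first reaction's zero-point step has +0.3 from the modes above 2,500 cm-1 and -2.3 kcal/mol from all other modes together, the second's -5.2 and +1.5 kcal/mol: the part of the modes above 2,500 cm-1 is the lower in the second reaction. As in 79 of 100 pairs of this kind, the reaction with a hydrogen among the atoms whose bonds form or break has the lower zero-point step; this share is counted over all pairs of the kind, and asks only which zero-point step is the lower. The modes above 2,500 cm-1 are the stretches of the bonds to hydrogen; in the second reaction the hydrogen whose bond breaks has no such stretch at the saddle point, and that stretch's zero-point energy comes off the barrier; of the gap of 5.5 kcal/mol that the modes above 2,500 cm-1 put between the two zero-point steps, all other modes together close 3.8 kcal/mol again.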